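Two bonds change in `CC(CCC[C@H]([C@H]1CC[N:6]([C@]2(C3[C@@H]([C@]4(C)[C@H](CC=3)C(C)(C)[C@H](CC4)O)CC[C@]12C)C)CCC[CH2:9][Br:3])C)C>>C1C[N+:6]2([C@]3(C4[C@@H]([C@@]5(C)CC[C@@H](C(C)([C@H]5CC=4)C)O)CC[C@]3(C)[C@H](CC2)[C@@H](CCCC(C)C)C)C)[CH2:9]C1.[Br-:3]`: N6-C9 forms and C9-Br3 breaks. What happens here is a displacement of bromide by an amine of the same chain, which closes a ring.

As a synthetic chemist, I read the groups around those atoms next. N6 is a ring nitrogen with three carbons on it and no hydrogen. One of its ring neighbours carries a methyl group and has no hydrogen of its own. The open chain runs over four carbons from N6 to C9, a methylene group that carries Br3 and has no branch. The product has a new five-membered ring, which shares its nitrogen with the old six-membered ring. That nitrogen has four carbons on it and bears a positive charge, and bromide is the second product.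

That leaves practical questions. How close do nitrogen and carbon come at the transition state? How far has the carbon-bromine bond stretched there? How much bond is left in each case? And what does the step cost?

The calculation gives C9-Br3 measuring 1.95 Å in the path's first minimum. The two bonds under change measure 2.02 Å for N6-C9 and 2.54 Å for C9-Br3 at the transition state. Wiberg bond orders were computed with GFN2-xTB. The calculation reports N6-C9 with a bond order of 0.37 at the saddle point and C9-Br3 with a bond order of 0.51. The new ring carries N6-C9 measuring 1.54 Å at the path's end.

Now the energies. For these, gas-phase electronic energy is meant, counted from the reactant-side minimum, if nothing else is said. The energies and coordinates stem from OrbMol v2, which is a neural network potential. The calculation returns a 26.2 kcal/mol barrier. And what of the step as a whole? Here the figure is a 5.2 kcal/mol reaction energy between the minima at either end, the products lying together as an ion pair. The barrier rests on one initial conformer. The potential imitates ωB97M-V with def2-TZVPD. The uphill reaction energy belongs to the gas phase. A polar solvent stabilises the ammonium and bromide ions, and there such a ring closure runs downhill.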